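`[CH:2]#[N+:5][NH-:7].COC[C:8]#[CH:6]`

Two new bonds have to form, and the atoms can pair in two ways: C2-C8 with N7-C6, or C2-C6 with N7-C8. Nothing else is cut: C2-N5, N5-N7 and C6-C8 all remain as bonds of the ring that results. What do the partners bring to this? `[CH:2]#[N+:5][NH-:7]` has C2 and N7 at its two ends, with N5 between them; N5 bears the formal positive charge and N7 the negative one. `COC[C:8]#[CH:6]` has the triple bond C6-C8, with the methoxymethyl side chain on C8 and a hydrogen on C6.

The two pairings have names. Where C2-C8 forms, we are on the substituted carbon at carbon path, written in full as `[CH:2]#[N+:5][NH-:7].COC[C:8]#[CH:6]>>COC[c:8]1[cH:2][n:5][nH:7][cH:6]1`. Its product is `COC[c:8]1[cH:2][n:5][nH:7][cH:6]1`, and C8 has carbon neighbours on both sides in the ring. Where N7-C8 forms, we are on the substituted carbon at nitrogen path. Its product is `COC[c:8]1[cH:6][cH:2][n:5][nH:7]1`, and C8 stands next to N7. Both products are rings of five atoms, and they differ in the place of the side chain.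

What has to be known before anything is said about these two routes? Where do the reacting atoms stand at each transition state, how high is each barrier, and can the two barriers be told apart at all?

Start with the geometry. On both paths the reacting atoms form a ring of five atoms at the transition state. How wide are the gaps that still have to close? The optimised structure of one path has C2-C8 at 2.34 Å and N7-C6 at 2.39 Å at the transition state of the substituted carbon at carbon path. The saddle point of the other has C2-C6 at 2.30 Å and N7-C8 at 2.47 Å at the transition state of the substituted carbon at nitrogen path.

Distances alone leave the energy open. For the energy, a convention is needed: the level is ωB97M-V/def2-TZVP//B3LYP-D3(BJ)/def2-SVP in the gas phase and the energies are given in electronic energy, unless something else is named; a barrier is counted from the separated molecules. How high is each barrier, then? In the calculation, the barrier in electronic energy above the separated molecules at ωB97M-V/def2-TZVP//B3LYP-D3(BJ)/def2-SVP in the gas phase on the substituted carbon at carbon path, 8.4 kcal/mol, and that on the substituted carbon at nitrogen path, 7.5 kcal/mol, are about the same. A sceptic asks next what the difference between those two figures is worth. Here the barrier in electronic energy above the separated molecules at ωB97M-V/def2-TZVP//B3LYP-D3(BJ)/def2-SVP in the gas phase of the substituted carbon at nitrogen path and that of the substituted carbon at carbon path lie 0.9 kcal/mol apart, which counts as about the same, and the substituted carbon at nitrogen path and the substituted carbon at carbon path lie too close to name a winner.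

The end points come next: what do the two products show? For them, the reaction energy in electronic energy between the separate, relaxed molecules of the two sides at ωB97M-V/def2-TZVP//B3LYP-D3(BJ)/def2-SVP in the gas phase on the substituted carbon at carbon path, -111.3 kcal/mol, is higher than that on the substituted carbon at nitrogen path, -113.6 kcal/mol.

What can be said of the transition states themselves? Lengths give the positions of the atoms, and the share of bonding made is a separate question. Here by bond order is meant the Wiberg bond order in the IAO basis, at B3LYP-D3(BJ)/def2-SVP. How much of their change have the forming bonds made? The mean share of their change in bond order that the two forming bonds have made at the transition state of the substituted carbon at carbon path, 17%, and that at the transition state of the substituted carbon at nitrogen path, 15%, are about the same. Where does that place the transition states on the way to the products? The transition state is early in both paths. How evenly is that progress shared within each pair? The synchronicity at the transition state of the substituted carbon at carbon path, 0.97, is larger than that at the transition state of the substituted carbon at nitrogen path, 0.87. Can the two bonds of a pair be told apart? C2-C8 and N7-C6 are about equally far along at the transition state of the substituted carbon at carbon path.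

One check remains: how far do the barriers hang on the method? The method that optimised the structures gives a barrier on the substituted carbon at carbon path of 5.4 kcal/mol in electronic energy above the separated molecules at B3LYP-D3(BJ)/def2-SVP in the gas phase and a barrier on the substituted carbon at nitrogen path of 4.4 kcal/mol in electronic energy above the separated molecules at B3LYP-D3(BJ)/def2-SVP in the gas phase.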